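`C[CH:7]=[C:5]=[CH2:6].C[C:8](=O)[NH2:2]`

Which atoms take part, and in what arrangement? At the saddle point the reacting atoms form a ring of six: H6, C6, C5, C7, C8 and N2. The step itself is `C[CH:7]=[C:5]=[CH2:6].C[C:8](=O)[NH2:2]>>C[C:8](=O)[CH:7](C)[C:5]#[CH:6].[NH3:2]`. The allene `[CH2:6]=[C:5]=[CH:7]C` meets the amide `C[C:8]([NH2:2])=O`, and the drawn structures say what must happen around that ring. C8-C7 forms, joining the carbonyl carbon to the substituted end of the allene. C8-N2 breaks, and the nitrogen leaves the carbonyl carbon. C6-H6 breaks at the other end of the allene, and N2-H6 forms, so the departing nitrogen carries that hydrogen away as `N`. Inside the carbon chain, C6-C5 goes from a double to a triple bond, while C7-C5 drops to a single bond. What remains is the alkynyl ketone `C#CC(C)C(C)=O`.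

Four bonds made or broken and two changed in order, all in one step: that much the structures tell. What they leave open is the height of the climb, and here a sceptic has to ask what a barrier means before quoting one. Which kind of energy, from which starting point, on which geometries? The convention comes before any number: unless something else is named, an energy here is an electronic energy at B3LYP-D3(BJ)/def2-SVP in the gas phase, and a barrier is counted from the separated molecules.

How high is the barrier at the level that found the geometries, and what do the other two levels give as single points on those structures? According to the calculation, with the saddle point and the minima on both sides kept as optimised at B3LYP-D3(BJ)/def2-SVP, the barrier in electronic energy above the separated molecules in the gas phase comes to 60.4 kcal/mol at B3LYP/def2-SVP, 58.9 kcal/mol at ωB97M-V/def2-TZVP and 52.1 kcal/mol at B3LYP-D3(BJ)/def2-SVP.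

The reaction energy is a separate question: where do the products lie against the starting molecules? At the geometry's own level the calculation gives a reaction energy of 20.7 kcal/mol in electronic energy between the separate, relaxed molecules of the two sides at B3LYP-D3(BJ)/def2-SVP in the gas phase. Taking away the dispersion term gives a reaction energy of 23.2 kcal/mol in electronic energy between the separate, relaxed molecules of the two sides at B3LYP/def2-SVP//B3LYP-D3(BJ)/def2-SVP in the gas phase. The other functional, with its own basis set, gives a reaction energy of 14.6 kcal/mol in electronic energy between the separate, relaxed molecules of the two sides at ωB97M-V/def2-TZVP//B3LYP-D3(BJ)/def2-SVP in the gas phase.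

Now the shifts in the barrier against the geometry's own level. What does the dispersion term alone do? The calculation finds that at B3LYP-D3(BJ)/def2-SVP, in electronic energy, the D3(BJ) dispersion term lowers the barrier, counted from the separated molecules, by 8.3 kcal/mol. And what does the change of functional and basis set do? Going from B3LYP-D3(BJ)/def2-SVP to ωB97M-V/def2-TZVP//B3LYP-D3(BJ)/def2-SVP, in electronic energy in the gas phase, raises the barrier, counted from the separated molecules, by 6.8 kcal/mol.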